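In `C[C:10]1=[CH:3][CH:5]=[C:2](F)[CH2:7][S:9](=O)(=O)[CH2:6]1>>C[C:10](/[CH:3]=[CH:5]\[C:2](F)=[CH2:7])=[CH2:6].O=[S:9]=O`, which of the two carbon-sulfur bonds gives way first, and how high is the barrier?

The step drawn here, read from left to right, is a cheletropic loss of sulfur dioxide from a 2,7-dihydrothiepine 1,1-dioxide to a hexa-1,3,5-triene whose middle double bond is cis along the chain.

The answer starts from the drawn ring, which has seven atoms. Sulfur S9 carries two oxygens and stands between the methylene carbons C7 and C6. Two bonds break, C7-S9 and C6-S9. Along the carbon chain, C7-C2, C5-C3 and C10-C6 each rise to a double bond, and C2-C5 and C3-C10 each drop to a single bond. The two breaking bonds have different neighbours: C7 is joined to C2, which bears the fluorine, and C6 is joined to C10, which bears the methyl group. Do the two bonds stretch by the same amount, and does one of them break ahead of the other?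

The ring starts with C7-S9 at 1.86 Å at the reactant end of the path and C6-S9 at 1.83 Å. The saddle point carries a single imaginary frequency of 256i cm-1. Its geometry has 2.55 Å for C7-S9 and 2.15 Å for C6-S9 at the transition state.

Charges are IAO charges and bond orders are Wiberg bond orders in the IAO basis, at B3LYP-D3(BJ)/def2-SVP. How far has each bond come on the way to the product? The bond order of C7-S9 at the transition state, 0.19, is smaller than that of C6-S9, 0.42. C7-S9 has covered 74% of the way to its product bond order at the transition state, while C6-S9 has covered 46% of the way to its product bond order. As for the sequence, along the path C7-S9 changes before C6-S9. Does the breaking of the second bond form a stage of its own? Along the path the bonds change in one stage. Where between reactant and product does this geometry lie? The saddle point is late, and the two breaking bonds have made 60% of their change in bond order on average at the transition state.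

What has the carbon chain done by this point? The chain has C7-C2 with a bond order of 1.53, C5-C3 with a bond order of 1.52 and C10-C6 with a bond order of 1.35. How does the charge on the sulfur respond? The ring holds a charge of 1.91 e on S9 at the reactant end of the path, and then a charge of 1.48 e on S9 at the transition state.

How high is the climb, and where does the step end? Unless something else is named, barriers are counted from the minimum at the reactant end of the path and given in electronic energy, in the gas phase, at ωB97M-V/def2-TZVP//B3LYP-D3(BJ)/def2-SVP. The calculation gives a 37.3 kcal/mol barrier at ωB97M-V/def2-TZVP//B3LYP-D3(BJ)/def2-SVP in the gas phase, in electronic energy, above the minimum at the reactant end of the path. The step ends with a 20.5 kcal/mol reaction energy at ωB97M-V/def2-TZVP//B3LYP-D3(BJ)/def2-SVP in the gas phase, in electronic energy, between the minima at the two ends of the path.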